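I write the step down and read it before anything else: `COC/[CH:1]=[N+:6]1/CCC(=O)[N-:7]1.C[CH:2]=[O:9]>>COC[C@H:1]1[N:6]2CCC(=O)[N:7]2[O:9][C@H:2]1C`. C1 carries a methoxymethyl group and a hydrogen, and it is double-bonded to N6. N6 bears the positive charge. It belongs to a five-membered ring together with N7, two methylene groups and a carbonyl carbon. N7 bears the negative charge and is bonded to that carbonyl carbon. C2 carries a methyl group and a hydrogen, and it is double-bonded to O9.

Now the bonds. C1-C2 forms. N7-O9 forms. C1-N6 drops to a single bond. C2-O9 drops to a single bond. I count the new ring of the product: C1, N6, N7, O9 and C2, five atoms, and it shares the N6-N7 edge with the old ring. As drawn, from left to right, this step is a 1,3-dipolar cycloaddition of an azomethine imine to a carbonyl group. This way round is one of two ways in which these two partners could add; calculation alone does not settle which way such partners take in an experiment.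

I take the exo saddle point. It and the minima on both sides were optimised at B3LYP-D3(BJ)/def2-SVP. Every other level is a single point on those geometries. What does each change of level do to this barrier? How high does the barrier then stand? I settle the convention before I touch a number: unless the sentence names something else, read every energy as electronic energy at B3LYP-D3(BJ)/def2-SVP in the gas phase and every barrier as measured from the separated molecules.

I begin with a change of basis set alone: in electronic energy in the gas phase, the change from B3LYP-D3(BJ)/def2-SVP to B3LYP-D3(BJ)/def2-TZVP//B3LYP-D3(BJ)/def2-SVP raises the barrier, counted from the separated molecules, by 5.8 kcal/mol. Next I change the functional on that same basis set: in electronic energy in the gas phase, the change from B3LYP-D3(BJ)/def2-SVP to M06-2X/def2-TZVP//B3LYP-D3(BJ)/def2-SVP raises the barrier, counted from the separated molecules, by 7.2 kcal/mol. Then I take another functional and another basis set: in electronic energy in the gas phase, the change from B3LYP-D3(BJ)/def2-SVP to ωB97X-D/6-311+G(d,p)//B3LYP-D3(BJ)/def2-SVP raises the barrier, counted from the separated molecules, by 3.5 kcal/mol.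

Now the heights themselves, in the same order. My starting point is a barrier that comes to 20.6 kcal/mol in electronic energy above the separated molecules at B3LYP-D3(BJ)/def2-SVP in the gas phase. Then comes a barrier that comes to 26.4 kcal/mol in electronic energy above the separated molecules at B3LYP-D3(BJ)/def2-TZVP//B3LYP-D3(BJ)/def2-SVP in the gas phase. After it I write down a barrier that comes to 27.8 kcal/mol in electronic energy above the separated molecules at M06-2X/def2-TZVP//B3LYP-D3(BJ)/def2-SVP in the gas phase. The series ends with a barrier that comes to 24.1 kcal/mol in electronic energy above the separated molecules at ωB97X-D/6-311+G(d,p)//B3LYP-D3(BJ)/def2-SVP in the gas phase.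

One question is left: what separates the two ends of the step? I keep the order of levels. The calculation opens with a reaction energy of 11.9 kcal/mol in electronic energy between the separate, relaxed molecules of the two sides at B3LYP-D3(BJ)/def2-SVP in the gas phase. Then comes a reaction energy of 19.7 kcal/mol in electronic energy between the separate, relaxed molecules of the two sides at B3LYP-D3(BJ)/def2-TZVP//B3LYP-D3(BJ)/def2-SVP in the gas phase. After it I note a reaction energy of 11.2 kcal/mol in electronic energy between the separate, relaxed molecules of the two sides at M06-2X/def2-TZVP//B3LYP-D3(BJ)/def2-SVP in the gas phase. I close with a reaction energy of 11.6 kcal/mol in electronic energy between the separate, relaxed molecules of the two sides at ωB97X-D/6-311+G(d,p)//B3LYP-D3(BJ)/def2-SVP in the gas phase.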